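Which bonds change in `O=[C:1]([CH:8]=[N+:5]=[N-:3])[CH2:4]c1cccnc1>>[N:3]#[N:5].O=[C:1]=[CH:8][CH2:4]c1cccnc1`, and what barrier does the calculation give for this step? The step drawn here, read from left to right, is a Wolff rearrangement.

One bond has to be made and two have to be broken: C4-C8 forms, while C4-C1 and C8-N5 break. Two further bonds change their order: C1-C8 rises to a double bond, and N5-N3 rises to a triple bond.

Now let us go through the reactant, `[N-:3]=[N+:5]=[CH:8][C:1](=O)[CH2:4]c1cccnc1`, atom by atom. C1 is a carbonyl carbon: it carries its oxygen by a double bond and has two carbon neighbours, C8 and C4. C8 carries one hydrogen and is joined to N5 by a double bond as drawn. N5 bears a formal positive charge and is doubly bonded to N3, which bears a formal negative charge, so the molecule is neutral overall. These three atoms make up the diazo group. C4 is a methylene carbon, with two hydrogens, and it links C1 to the ring.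

The ring is a pyridine of six atoms, five carbons and one nitrogen, with one ring carbon between that nitrogen and the point where the chain is attached. Its bonds are drawn alike on both sides of the reaction.

The step gives two molecules. N3 and N5 make up dinitrogen, `N#N`, with no bond to carbon. The other product is the ketene `O=[C:1]=[CH:8][CH2:4]c1cccnc1`: C1 now bears the oxygen and the double bond to C8, and C8 bears one hydrogen and the new bond to C4, which carries the ring.

Counted from the reactant at its lowest located minimum: electronic energies, gas phase, geometries from B3LYP-D3(BJ)/def2-SVP throughout. This step's barrier is 43.4 kcal/mol at B3LYP-D3(BJ)/def2-SVP and 33.8 kcal/mol at ωB97M-V/def2-TZVP: it moves by -9.6 kcal/mol. That move has a median of -10.2 kcal/mol in its class (97 steps computed alike) and runs from -11.1 kcal/mol to -8.2 kcal/mol in eight of ten: this step lies inside that span. For a next step of this class computed alike: add the class's median to the barrier at B3LYP-D3(BJ)/def2-SVP and allow for 2.0 kcal/mol: so near the sum came to the barrier at ωB97M-V/def2-TZVP in eight of ten or more of these steps. Tried on this step: 33.2 kcal/mol expected, 33.8 kcal/mol found at ωB97M-V/def2-TZVP: off by 0.6 kcal/mol, inside the allowance.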